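I start with what the forecaster had in front of it: the structures, the bonds that change, the level and the medium. It had no number of the calculation, no geometry of a saddle point and no charge. So I read the drawing the same way. Here is the step: `C[SiH:6](C)[CH2:3][C:2](CC#N)=[O:8]>>C[SiH:6](C)[O:8][C:2](CC#N)=[CH2:3]`. As drawn, from left to right, this step is a 1,3-shift of a silyl group from carbon to oxygen.

I take the left side atom by atom. Si6 carries two methyl groups, one hydrogen and C3. C3 is a methylene carbon joined to C2. C2 carries O8 as a carbonyl oxygen, and it also carries the cyanomethyl group. Neither drawn molecule has a ring. Now the right side. Si6 sits on O8. C3 is a terminal methylene, double-bonded to C2. The cyanomethyl group stays on C2 on both sides. That fixes the drawn changes. Si6-C3 breaks and Si6-O8 forms. C3-C2 rises to a double bond. C2-O8 drops to a single bond.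

What must I decide from here? How high the barrier is, how long the two changing silicon bonds are at the saddle point, and where that saddle point sits on the path. The forecaster pictured a cyclic transition state with silicon bound to both C3 and O8. It reasoned that small methyl groups and a hydrogen would leave silicon able to take a fifth ligand easily. That should hold the barrier down. The forecaster judged that a cyclic transition state of this kind would demand considerable bond reorganization. It expected no help from a catalyst or from ions. The forecaster inferred a figure for the barrier from those two arguments. The forecaster assumed that a silicon-oxygen bond would be much stronger than a silicon-carbon bond. It concluded that the step would release energy. The forecaster judged that the transition state should be central. Si6-C3 should be stretched there. Si6-O8 should be partly formed there. The forecaster guessed a distance for each.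

I turn to the calculation now, one question at a time. Energies need a convention, and I fix it here: the level is ωB97M-V/def2-TZVP//B3LYP-D3(BJ)/def2-SVP in the gas phase and the energies are given in electronic energy, unless something else is named; a barrier is counted from the minimum at the reactant end of the path. The saddle point comes with a single imaginary frequency of 451i cm-1. The path has a single stage.

How high is the climb? The computed saddle point gives a barrier of 31.2 kcal/mol in electronic energy above the minimum at the reactant end of the path at ωB97M-V/def2-TZVP//B3LYP-D3(BJ)/def2-SVP in the gas phase. The blind forecast of 31.0 kcal/mol for the barrier in electronic energy above the minimum at the reactant end of the path at ωB97M-V/def2-TZVP//B3LYP-D3(BJ)/def2-SVP in the gas phase lies 0.2 kcal/mol under the calculated value and counts as a hit. Then the two ends of the path. Between them stands a reaction energy in electronic energy between the minima at the two ends of the path at ωB97M-V/def2-TZVP//B3LYP-D3(BJ)/def2-SVP in the gas phase that comes to -11.3 kcal/mol.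

Next comes the geometry, starting with the bond that breaks. The reactant has an Si6-C3 distance of 1.92 Å at the reactant end of the path. The optimised saddle point has an Si6-C3 distance of 2.29 Å at the transition state. The forecast of 2.20 Å for Si6-C3 is 0.09 Å shorter than the calculated value and counts as a hit.

Now the bond that forms. On the oxygen side I find an Si6-O8 distance of 2.02 Å. The forecast of 2.00 Å for Si6-O8 is 0.02 Å shorter than the calculated value and counts as a hit. The product has an Si6-O8 distance of 1.70 Å at the product end of the path.

What moves at the saddle point? Of the stretching of the two forming and breaking bonds in the imaginary mode, Si6-O8 makes up 34%. Of the stretching of the two forming and breaking bonds in the imaginary mode, Si6-C3 makes up 66%.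

I also want the electrons, and for them I need a scale: bond orders are Wiberg bond orders in the IAO basis and charges are IAO charges, at B3LYP-D3(BJ)/def2-SVP. The two silicon bonds come first, with an Si6-O8 bond order of 0.38 at the transition state and an Si6-C3 bond order of 0.37. The carbon-oxygen side has a C2-O8 bond order of 1.42 and a C3-C2 bond order of 1.38.

Charges only speak in pairs, so I pair them. For oxygen I set O8 with a charge of -0.39 e at the reactant end of the path beside O8 with a charge of -0.49 e at the transition state. For silicon I set Si6 with a charge of 0.97 e at the reactant end of the path beside Si6 with a charge of 1.06 e at the transition state. For the methylene carbon I set C3 with a charge of -0.57 e at the reactant end of the path beside C3 with a charge of -0.53 e at the transition state.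

One question remains: where on the path does the saddle point sit? Si6-O8 has covered 51% of the way to its product bond order. Si6-C3 has covered 56% of the way to its product bond order. The two forming and breaking bonds have made 53% of their change in bond order on average. The blind forecast that the transition state would be central holds: the saddle point is central.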